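Notes to self on two ring openings. Both reactants, `CC(=O)c1ccc([N:9]2[CH2:7][CH2:1][C:5]2=O)cc1` and `C[Si](C)(C)C[N:9]1[CH2:7][CH2:1][C:5]1=O`, are four-membered rings with a carbonyl inside the ring. Going round the ring: N9, C7, C1, C5, and back to N9, with the carbonyl oxygen on C5. The one change is the group on N9: 4-acetylphenyl in one member, (trimethylsilyl)methyl in the other. The step, drawn for the first member, is `CC(=O)c1ccc([N:9]2[CH2:7][CH2:1][C:5]2=O)cc1>>CC(=O)c1ccc([N:9]=[C:5]=O)cc1.[CH2:7]=[CH2:1]`. C1-C5 breaks and C7-N9 breaks, while C1-C7 and N9-C5 each rise to a double bond. The varied group therefore sits directly on an atom that loses one bond and gains double-bond character in another.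

The forecaster reasoned that N9 would carry surplus electron density at the transition state. It expected the 4-acetylphenyl group to spread that density over the ring and onto the acetyl carbonyl. It also expected conjugation with the new nitrogen-carbon double bond to help. The (trimethylsilyl)methyl group was thought to offer no conjugation to N9. The forecaster expected the 4-acetylphenyl member to have the lower barrier and guessed the size of the gap.

The level is ωB97M-V/def2-TZVP//B3LYP-D3(BJ)/def2-SVP in the gas phase and the energies are given in electronic energy, unless something else is named; a barrier is counted from the reactant at its lowest located minimum. The blind forecast that the 4-acetylphenyl member would have the lower barrier holds: the barrier in electronic energy above the reactant at its lowest located minimum at ωB97M-V/def2-TZVP//B3LYP-D3(BJ)/def2-SVP in the gas phase for the (trimethylsilyl)methyl member, 62.5 kcal/mol, is higher than that for the 4-acetylphenyl member, 60.8 kcal/mol. On the size of the gap, the blind forecast of 3.0 kcal/mol for the gap by which the 4-acetylphenyl member would lie below the other, both barriers taken in electronic energy above the reactant at its lowest located minimum at ωB97M-V/def2-TZVP//B3LYP-D3(BJ)/def2-SVP in the gas phase, came out 1.3 kcal/mol too large, which counts as a hit. The barrier in electronic energy above the reactant at its lowest located minimum at ωB97M-V/def2-TZVP//B3LYP-D3(BJ)/def2-SVP in the gas phase of the (trimethylsilyl)methyl member lies 1.7 kcal/mol above that of the 4-acetylphenyl member.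

Now the transition states. Bond orders are Wiberg bond orders in the IAO basis and charges are IAO charges, at B3LYP-D3(BJ)/def2-SVP. The group stands on N9. The next bond to ask about is C7-N9. C7-N9 at the transition state of the 4-acetylphenyl member, 2.27 Å, is longer than that bond at the transition state of the (trimethylsilyl)methyl member, 2.23 Å. Then the other ring bond that breaks, C1-C5, which meets N9 through C5. C1-C5 at the transition state of the (trimethylsilyl)methyl member, 1.95 Å, is longer than that bond at the transition state of the 4-acetylphenyl member, 1.91 Å. Within each member, at the transition state of the 4-acetylphenyl member, C1-C5 is less advanced than C7-N9, and at the transition state of the (trimethylsilyl)methyl member, C7-N9 is further along than C1-C5. Along the path, the transition state is late in both members. Turning to the four reacting atoms, the two members are about the same in the charge on C1, the charge on C7, the charge on N9 and the charge on C5, all at the transition state.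

On the product side, the reaction energy in electronic energy between the separate, relaxed molecules of the two sides at ωB97M-V/def2-TZVP//B3LYP-D3(BJ)/def2-SVP in the gas phase for the 4-acetylphenyl member, 21.3 kcal/mol, is higher than that for the (trimethylsilyl)methyl member, 20.2 kcal/mol. For a second look at the barriers, the barrier in electronic energy above the reactant at its lowest located minimum at B3LYP-D3(BJ)/def2-SVP in the gas phase for the 4-acetylphenyl member, 58.5 kcal/mol, is lower than that for the (trimethylsilyl)methyl member, 60.9 kcal/mol.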